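Look first at the groups on the reacting atoms in `Cl[C:6]1=[CH:2]C[CH:4]=[CH:7]1.C/[N:1]=[CH:9]/C1OCCO1>>C[N:1]1[C@@H:2]2C[C@@H:4]([CH:7]=[C:6]2Cl)[C@@H:9]1C1OCCO1`. The chlorine sits on C6, and C6 is bonded to C2. A methylene group links C2 to C4, and C7 sits between C4 and C6. On the other molecule, N1 carries a methyl group and C9 carries a cyclic acetal, a five-membered ring with two oxygens.

What has to change? Two new bonds close: C4-C9 forms and C2-N1 forms. C9-N1 drops to a single bond, C4-C7 drops to a single bond, C6-C2 drops to a single bond, and C7-C6 rises to a double bond. The step drawn here, read from left to right, is a hetero-Diels-Alder reaction of a diene with a heterodienophile. The path here is exo, and the reacting atoms form a ring of six atoms at the transition state.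

What would you guess from the structures alone? The forecaster reasoned that the imine carried no conjugating acceptor. The forecaster expected only a moderate orbital match with the diene. The acetal oxygens should help slightly, and the chlorine should mildly raise reactivity. The ring should hold the diene in its reactive form and keep the barrier from being higher still. A barrier clearly above that of an activated carbon dienophile would follow. The forecaster reasoned that two pi bonds would become two sigma bonds. The bicyclic product should release less energy than a hydrocarbon cycloaddition, and the step should still run downhill.

Now, how high is the saddle point? Agree on the count before any number: unless something else is named, an energy here is an electronic energy at ωB97M-V/def2-TZVP on geometries from B3LYP-D3(BJ)/def2-SVP in the gas phase and a barrier is counted from the separated molecules. The climb comes out as a 21.0 kcal/mol barrier at ωB97M-V/def2-TZVP//B3LYP-D3(BJ)/def2-SVP in the gas phase, in electronic energy, above the separated molecules. As for the height of that climb, the blind forecast of 27.0 kcal/mol for the barrier in electronic energy above the separated molecules at ωB97M-V/def2-TZVP//B3LYP-D3(BJ)/def2-SVP in the gas phase lies 6.0 kcal/mol over the calculated value.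

From where else can you count? The reactant end of the path is a minimum of its own. Taken from there, the calculation shows a 26.2 kcal/mol barrier at ωB97M-V/def2-TZVP//B3LYP-D3(BJ)/def2-SVP in the gas phase, in electronic energy, above the complex of the two partners. How far apart do the two zeros lie? Counted from the complex of the two partners the barrier in electronic energy at B3LYP-D3(BJ)/def2-SVP in the gas phase is 8.6 kcal/mol higher than counted from the separated molecules. The depth of the complex is no sharp number here: in a double-zeta basis close partners borrow each other's basis functions, and that lowers both the complex and the transition state by a few kcal/mol against the separated molecules.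

Now keep the geometries and vary the method. The barrier in electronic energy above the separated molecules in the gas phase, always with the saddle point and the minima on both sides as optimised at B3LYP-D3(BJ)/def2-SVP, comes to 13.8 kcal/mol at B3LYP-D3(BJ)/def2-SVP, 14.3 kcal/mol at B3LYP-D3(BJ)/6-31G(d), 11.3 kcal/mol at PBE0-D3(BJ)/def2-SVP, 23.6 kcal/mol at ωB97X-D/def2-TZVP and 21.0 kcal/mol at ωB97M-V/def2-TZVP. Take the shifts one by one. First, from B3LYP-D3(BJ)/def2-SVP to B3LYP-D3(BJ)/6-31G(d)//B3LYP-D3(BJ)/def2-SVP the barrier, counted from the separated molecules, moves by 0.5 kcal/mol: the two values count as about the same; both barriers are in electronic energy in the gas phase. Next, from B3LYP-D3(BJ)/def2-SVP to PBE0-D3(BJ)/def2-SVP//B3LYP-D3(BJ)/def2-SVP the barrier, counted from the separated molecules, falls by 2.5 kcal/mol; both barriers are in electronic energy in the gas phase. Then, from B3LYP-D3(BJ)/def2-SVP to ωB97X-D/def2-TZVP//B3LYP-D3(BJ)/def2-SVP the barrier, counted from the separated molecules, rises by 9.8 kcal/mol; both barriers are in electronic energy in the gas phase.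

What happens once a solvent surrounds the molecules? The barrier, counted from the separated molecules, rises by 1.4 kcal/mol on the way from the gas phase into a conductor-like polarizable continuum model of toluene, at B3LYP-D3(BJ)/def2-SVP, in electronic energy, and the barrier, counted from the separated molecules, rises by 2.1 kcal/mol on the way from the gas phase into the SMD (solvation model based on density) continuum model of toluene, at B3LYP-D3(BJ)/def2-SVP, in electronic energy. And the other solvent? The barrier, counted from the separated molecules, rises by 2.6 kcal/mol on the way from the gas phase into a conductor-like polarizable continuum model of acetonitrile, at B3LYP-D3(BJ)/def2-SVP, in electronic energy, and the barrier, counted from the separated molecules, rises by 3.1 kcal/mol on the way from the gas phase into the SMD (solvation model based on density) continuum model of acetonitrile, at B3LYP-D3(BJ)/def2-SVP, in electronic energy.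

Where does the step lead? The path shows a reaction energy of -18.1 kcal/mol at ωB97M-V/def2-TZVP//B3LYP-D3(BJ)/def2-SVP in the gas phase, in electronic energy, between the minima at the two ends of the path. It also shows a reaction energy of -15.9 kcal/mol at B3LYP-D3(BJ)/def2-SVP in the gas phase, in electronic energy, between the minima at the two ends of the path. The step has a reaction energy of -23.3 kcal/mol at ωB97M-V/def2-TZVP//B3LYP-D3(BJ)/def2-SVP in the gas phase, in electronic energy, between the separate, relaxed molecules of the two sides. The blind forecast of -17.0 kcal/mol for the reaction energy in electronic energy between the separate, relaxed molecules of the two sides at ωB97M-V/def2-TZVP//B3LYP-D3(BJ)/def2-SVP in the gas phase lies 6.3 kcal/mol over the calculated value.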